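Which bonds are made and broken in `C[N+:2](C)([C@@H:7](C1CCC1)[CH:4]=[CH2:5])[O-:6]>>C[N:2](C)[O:6][CH2:5]/[CH:4]=[CH:7]\C1CCC1`, and what does the calculation give for the barrier of this step? The step drawn here, read from left to right, is a [2,3]-Meisenheimer rearrangement of an allylic amine oxide. C5-O6 has to form and C7-N2 has to break; C4-C7 rises to a double bond and C5-C4 drops to a single bond. In the reactant, N2 bears a formal positive charge and is bonded to two methyl groups, O6 and C7. O6 bears a formal negative charge and has no bond to carbon. C7 is a stereocentre carrying one hydrogen, a cyclobutyl ring and the vinyl group made up of C4 and C5, with C5 as its methylene end. The product carries no formal charges: N2 is a neutral amine nitrogen, and O6 links it to C5. C7 is now an alkene carbon and no stereocentre, with one hydrogen and the cyclobutyl ring. The double bond is drawn cis, with C5 and the cyclobutyl ring on the same side of C4-C7. Every structure stays as optimised in the gas phase; a solvent model changes the energy alone; each barrier stands above the reactant at its lowest located minimum; the barriers told here are electronic energies, all at B3LYP-D3(BJ)/def2-SVP. This step's barrier stands at 14.1 kcal/mol in the gas phase and at 16.5 kcal/mol in a conductor-like polarizable continuum model of toluene: a change of +2.4 kcal/mol. Among the steps counted for the class, 91 in all, eight of ten shifts lie from +1.1 kcal/mol to +3.1 kcal/mol, around a median of +2.4 kcal/mol; this step is one of the counted; it lies within that span. If a further step of this class is in question, add 2.4 kcal/mol to its barrier in the gas phase to estimate the one in the conductor-like model of toluene, plus or minus 1.3 kcal/mol, the span's greatest distance from the median; such a margin leaves the continuum model's own error aside; the margin of this class is larger than half of its median shift (1.3 kcal/mol against 2.4 kcal/mol): in eight of ten counted steps the barrier shifts the same way, by +1.1 kcal/mol at one end and +3.1 kcal/mol at the other, so the class gives the direction and not the size. For the step at hand, 14.1 kcal/mol plus 2.4 kcal/mol gives 16.5 kcal/mol, the very value computed in the conductor-like model of toluene, to the tenth; had nothing been added, 2.4 kcal/mol would lie between the two. With the geometries unchanged, a better level, ωB97M-V/def2-TZVP, gives this step a gas-phase barrier of 25.4 kcal/mol.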